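I start with the drawing. The reactant is `Fc1ccccc1/[C:11]([CH:4]=[CH2:10])=[CH:3]/[CH:1]=[CH:7]\[CH3:8]`. I read along the chain. The methyl carbon C8 sits on C7. C7 is double-bonded to C1, and C1 is joined to C3. C3 is double-bonded to C11. C3, C1 and C7 each carry one hydrogen. C11 carries two groups: the fluorophenyl ring and a vinyl group made of C4 and C10, with C10 as the methylene end. The fluorine stands on the ring carbon next to the one bonded to C11. H8 is one of the three hydrogens on C8.

H8 has to leave C8 on either path. H8-C8 breaks in both. Where can H8 land? One site is C11. That is the one-five hydrogen shift to Z-alkene: `C=C/[C:11](c1ccccc1F)=[CH:3]\[CH:1]=[CH:7]/[CH3:8]>>C=C[C@H:11](c1ccccc1F)/[CH:3]=[CH:1]\[CH:7]=[CH2:8]`. H8-C11 forms. C8-C7 rises to a double bond, and so does C1-C3. C7-C1 and C3-C11 drop to single bonds. C11 ends with four single bonds.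

The other site is C10. That is the one-seven hydrogen shift to EZ-alkenes: `Fc1ccccc1/[C:11]([CH:4]=[CH2:10])=[CH:3]/[CH:1]=[CH:7]\[CH3:8]>>Fc1ccccc1[C:11](=[CH:4]/[CH3:10])/[CH:3]=[CH:1]\[CH:7]=[CH2:8]`. H8-C10 forms. C8-C7, C1-C3 and C11-C4 rise to double bonds. C7-C1, C3-C11 and C4-C10 drop to single bonds. C10 ends as a new methyl group. The same hydrogen leaves the same carbon. Only the landing site differs.

What would one expect from these drawings alone? The forecaster reasoned that the one-seven shift would coil the whole chain. The forecaster argued that this helical arrangement would be less tight than the one-five arrangement. The forecaster thought that the moving hydrogen would need no squeezing into the plane of the carbon framework. It reasoned that the one-five shift would destroy the conjugation at C11. It thought that the one-seven shift would keep a conjugated aryl chain. The forecaster judged that a transition state leading to an unconjugated product should sit well above one leading to a conjugated product. The forecaster expected that the one-seven shift would have the clearly lower barrier. The forecaster expected a definite size for that gap as well.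

What follows is electronic energy at ωB97M-V/def2-TZVP on geometries from B3LYP-D3(BJ)/def2-SVP in the gas phase wherever nothing else is named, with each barrier counted from the reactant at its lowest located minimum. On the order of the two barriers: the blind forecast that the one-seven hydrogen shift to EZ-alkenes path would have the lower barrier holds: the barrier in electronic energy above the reactant at its lowest located minimum at ωB97M-V/def2-TZVP//B3LYP-D3(BJ)/def2-SVP in the gas phase on the one-five hydrogen shift to Z-alkene path, 42.1 kcal/mol, is higher than that on the one-seven hydrogen shift to EZ-alkenes path, 28.0 kcal/mol. The blind forecast of 9.0 kcal/mol for the gap by which the one-seven hydrogen shift to EZ-alkenes path would lie below the other, both barriers taken in electronic energy above the reactant at its lowest located minimum at ωB97M-V/def2-TZVP//B3LYP-D3(BJ)/def2-SVP in the gas phase, came out 5.1 kcal/mol too small.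

Now I state the comparison plainly. The one-seven hydrogen shift to EZ-alkenes path is favoured over the one-five hydrogen shift to Z-alkene path, of the paths computed. Set side by side, the barrier in electronic energy above the reactant at its lowest located minimum at ωB97M-V/def2-TZVP//B3LYP-D3(BJ)/def2-SVP in the gas phase of the one-seven hydrogen shift to EZ-alkenes path lies 14.1 kcal/mol below that of the one-five hydrogen shift to Z-alkene path.

Next I go to the saddle points and ask what they share. By bond order is meant the Wiberg bond order in the IAO basis, by charge the IAO charge, at B3LYP-D3(BJ)/def2-SVP. The transition state is central in both paths. The two paths are about the same in the mean share of their change in bond order that the two forming and breaking bonds have made, the charge on H8, the charge on C8 and the synchronicity, all at the transition state.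

I commit to looking where the paths part, at the landing carbons. The calculation shows a charge of -0.08 e on C11 at the transition state of the one-five hydrogen shift to Z-alkene path, and beside it stands a charge of -0.33 e on C10 at the transition state of the one-seven hydrogen shift to EZ-alkenes path.

Now the two bonds to the moving hydrogen. At the transition state of the one-seven hydrogen shift to EZ-alkenes path, H8-C8 and H8-C10 are about equally far along.

I turn from the saddle points to the two sides of each shift. The reaction energy in electronic energy between the separate, relaxed molecules of the two sides at ωB97M-V/def2-TZVP//B3LYP-D3(BJ)/def2-SVP in the gas phase on the one-seven hydrogen shift to EZ-alkenes path, 0.8 kcal/mol, is lower than that on the one-five hydrogen shift to Z-alkene path, 5.7 kcal/mol.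

One check remains, on the level used for the geometries. The barrier in electronic energy above the reactant at its lowest located minimum at B3LYP-D3(BJ)/def2-SVP in the gas phase on the one-seven hydrogen shift to EZ-alkenes path, 22.0 kcal/mol, is lower than that on the one-five hydrogen shift to Z-alkene path, 40.7 kcal/mol.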